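`CO[c:6]1o[cH:9][cH:1][cH:5]1.CCC[CH:2]=[O:8]`

We change one group and nothing else. The group on C2, the aldehyde carbon, is propyl in one member and 2-chlorophenyl in the other: a saturated three-carbon chain against a benzene ring with a chlorine on the ring carbon next to the point of attachment. Let us put both reactions on the board, the propyl member as `CO[c:6]1o[cH:9][cH:1][cH:5]1.CCC[CH:2]=[O:8]>>CCC[C@H:2]1[C@@H:9]2O[C@@:6](OC)([CH:5]=[CH:1]2)[O:8]1` and the 2-chlorophenyl member as `CO[c:6]1o[cH:9][cH:1][cH:5]1.Clc1ccccc1[CH:2]=[O:8]>>CO[C@:6]12O[C@H:9]([CH:1]=[CH:5]1)[C@H:2](c1ccccc1Cl)[O:8]2`. The diene is `COc1ccco1` in both.

Now we read the drawing. Two bonds form, C9-C2 and C6-O8. Inside the diene, C1-C5 rises to a double bond, while C9-C1 and C5-C6 drop to single bonds. C2-O8 drops to a single bond as well. The reacting atoms form a ring of six atoms at the transition state, endo in each member.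

So where does the change sit? The varied group stands directly on C2, an atom that receives a new bond. O8, the neighbour of C2, receives the other one. That leaves us with some open questions. What does the swap do to the barrier? Does its mark appear at C9-C2, on the carbon that carries the group, or at C6-O8, one atom along? And where does each reaction end?

Before any energy, we fix our convention: the setting, unless another is named: electronic energy, ωB97M-V/def2-TZVP//B3LYP-D3(BJ)/def2-SVP, the gas phase, with a barrier measured from the separated molecules. Setting the two members side by side, going from the 2-chlorophenyl member to the propyl member raises the barrier in electronic energy above the separated molecules at ωB97M-V/def2-TZVP//B3LYP-D3(BJ)/def2-SVP in the gas phase by 4.3 kcal/mol, from 12.2 kcal/mol to 16.5 kcal/mol.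

Let us now write down the two transition states. The propyl member shows C9-C2 at 1.83 Å and C6-O8 at 2.15 Å at the transition state of the propyl member. The 2-chlorophenyl member shows C9-C2 at 1.82 Å and C6-O8 at 2.10 Å at the transition state of the 2-chlorophenyl member.

We also want to talk about how far each bond has come, and for that we need a definition: the bond orders are of Wiberg's kind, in the IAO basis, at B3LYP-D3(BJ)/def2-SVP. We begin at the carbon that carries the group, with C9-C2 and the overall progress: the two members are about the same in the C9-C2 distance, the mean share of their change in bond order that the two forming bonds have made and the synchronicity, all at the transition state. Moving along to the oxygen, C6-O8 at the transition state of the 2-chlorophenyl member, 2.10 Å, is shorter than that bond at the transition state of the propyl member, 2.15 Å.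

Within each member, which of the two new bonds has come further? At the transition state of the propyl member, C6-O8 is less advanced than C9-C2, and at the transition state of the 2-chlorophenyl member, C6-O8 is less advanced than C9-C2.

Where on the path do these structures stand? The transition state is central in both members.

And where does the step end? The reaction energy in electronic energy between the separate, relaxed molecules of the two sides at ωB97M-V/def2-TZVP//B3LYP-D3(BJ)/def2-SVP in the gas phase for the 2-chlorophenyl member, -6.5 kcal/mol, is lower than that for the propyl member, -5.3 kcal/mol.

We finish by reading the barriers with the method that built the geometries: the barrier in electronic energy above the separated molecules at B3LYP-D3(BJ)/def2-SVP in the gas phase for the 2-chlorophenyl member, 10.9 kcal/mol, is lower than that for the propyl member, 14.5 kcal/mol.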